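What exactly is being claimed? The claim to examine is this: `CCS/[CH:5]=[CH:1]/[CH:9]=[CH2:8].CO/[CH:4]=[CH:3]/C#N>>CCS[C@@H:5]1[CH:1]=[CH:9][CH2:8][C@H:3](C#N)[C@H:4]1OC`. On the left, an ethylthio group sits on C5, at one end of a chain of four carbons whose other end, C8, is a methylene end. In the second molecule a methoxy group sits on C4 and a cyano group on C3. Reading across the arrow, two bonds form, C8-C3 and C5-C4, and a ring of six atoms closes. C1-C5, C8-C9 and C3-C4 each drop to a single bond, and C9-C1 rises to a double bond. As drawn, from left to right, this step is a Diels-Alder reaction. The saddle point between the two ends is the endo one, with the cyano group as the reference group, and its reacting atoms form a ring of six atoms.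

How high is the barrier? A sceptic asks two things in return: high in which kind of energy, and high above what? Unless something else is named, an energy here is an electronic energy at ωB97M-V/def2-TZVP on geometries from B3LYP-D3(BJ)/def2-SVP in the gas phase and a barrier is counted from the separated molecules. On that footing the calculation arrives at a barrier of 25.2 kcal/mol above the separated molecules, in electronic energy at ωB97M-V/def2-TZVP//B3LYP-D3(BJ)/def2-SVP in the gas phase. What happens to this figure once zero-point motion is included? The count then stands at a barrier of 26.3 kcal/mol above the separated molecules, in electronic energy with zero-point energy at ωB97M-V/def2-TZVP//B3LYP-D3(BJ)/def2-SVP in the gas phase. And in enthalpy? That version is a barrier of 25.7 kcal/mol above the separated molecules, in enthalpy at ωB97M-V/def2-TZVP//B3LYP-D3(BJ)/def2-SVP in the gas phase.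

Which quantity enters a rate? The free energy of activation is the difference in Gibbs free energy between the transition state and its starting state, taken at a fixed temperature and standard state. The computed figure is a barrier of 39.2 kcal/mol above the separated molecules, in free energy (harmonic, 1 atm) at ωB97M-V/def2-TZVP//B3LYP-D3(BJ)/def2-SVP in the gas phase. Does the treatment of the low modes move that figure? The alternative treatment yields a barrier of 40.2 kcal/mol above the separated molecules, in free energy (low modes after Grimme, 1 atm) at ωB97M-V/def2-TZVP//B3LYP-D3(BJ)/def2-SVP in the gas phase. And the standard state? Change it, and the first of these two figures becomes a barrier of 37.3 kcal/mol above the separated molecules, in free energy (harmonic, 1 M) at ωB97M-V/def2-TZVP//B3LYP-D3(BJ)/def2-SVP in the gas phase. The second becomes a barrier of 38.3 kcal/mol above the separated molecules, in free energy (low modes after Grimme, 1 M) at ωB97M-V/def2-TZVP//B3LYP-D3(BJ)/def2-SVP in the gas phase.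

One assumption remains to be examined: where does the count begin? Every figure so far starts from the separated molecules. The two partners also form a complex, the minimum at the reactant end of the path. Put the zero there and the calculation has a barrier of 27.4 kcal/mol above the complex of the two partners, in electronic energy at ωB97M-V/def2-TZVP//B3LYP-D3(BJ)/def2-SVP in the gas phase. Beside it stands a barrier of 30.6 kcal/mol above the complex of the two partners, in free energy (low modes after Grimme, 1 M) at ωB97M-V/def2-TZVP//B3LYP-D3(BJ)/def2-SVP in the gas phase. How far apart do the two zeros lie? Counted from the complex of the two partners the barrier in electronic energy at B3LYP-D3(BJ)/def2-SVP in the gas phase is 3.3 kcal/mol higher than counted from the separated molecules. Keep basis-set superposition in mind: with a double-zeta basis, partners that sit close use each other's basis functions, so the complex and the saddle point both come out a few kcal/mol too low relative to the separated molecules.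

Where does the step lead? The same path has a -30.5 kcal/mol reaction energy between the minima at the two ends of the path, in electronic energy at B3LYP-D3(BJ)/def2-SVP in the gas phase. The step closes with a -34.7 kcal/mol reaction energy between the minima at the two ends of the path, in electronic energy at ωB97M-V/def2-TZVP//B3LYP-D3(BJ)/def2-SVP in the gas phase.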